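Start with who sits where in `C[c:10]1[n:7][cH:5][cH:3][n:8][n:9]1.CC(C)[C:11](C)=[CH2:2]>>CC(C)[C@:11]1(C)[C@H:3]2[CH:5]=[N:7][C@:10](C)([N:9]=[N:8]2)[CH2:2]1`. In the six-membered ring, which holds three nitrogens, C10 carries a methyl group and has N7 and N9 as neighbours, while C3 carries a hydrogen and has C5 and N8 as neighbours. On the alkene, C2 is the methylene end, and C11 bears a methyl group and an isopropyl group. The drawing joins the methyl-bearing ring carbon C10 to the methylene end, and joins the ring carbon C3 to the substituted alkene carbon C11.

As drawn, from left to right, this step is a Diels-Alder reaction of an azine with an alkene.

Two bonds form: C10-C2 and C3-C11. In the product, C2-C11 drops to a single bond, N9-N8 rises to a double bond, and N7-C5 rises to a double bond. C10 and C3 end up as bridgeheads, linked by three two-atom bridges: N9-N8, N7-C5 and C2-C11. C11 now has four carbon neighbours.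

How high is the saddle point between these two ends? And what does "the barrier" mean here: where does the number land each time the kind of energy changes? Note for later: every value below belongs to one and the same saddle point, so keep the labels attached to the numbers.

Energies are given in electronic energy at ωB97M-V/def2-TZVP//B3LYP-D3(BJ)/def2-SVP in the gas phase, unless something else is named, and a barrier is counted from the separated molecules. The bare starting value is a 22.5 kcal/mol barrier in electronic energy above the separated molecules at ωB97M-V/def2-TZVP//B3LYP-D3(BJ)/def2-SVP in the gas phase.

Now take the kinds of energy one at a time. With zero-point energy included, the calculation has a 24.4 kcal/mol barrier in electronic energy with zero-point energy above the separated molecules at ωB97M-V/def2-TZVP//B3LYP-D3(BJ)/def2-SVP in the gas phase. The next stop is enthalpy, which comes out as a 23.3 kcal/mol barrier in enthalpy above the separated molecules at ωB97M-V/def2-TZVP//B3LYP-D3(BJ)/def2-SVP in the gas phase. The shift can also be read at the geometry level: going from electronic energy to enthalpy at B3LYP-D3(BJ)/def2-SVP in the gas phase moves the barrier, counted from the separated molecules, by 0.8 kcal/mol, which counts as about the same.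

Then comes the big switch of kind. Free energy gives a 39.4 kcal/mol barrier in free energy (harmonic, 1 atm) above the separated molecules at ωB97M-V/def2-TZVP//B3LYP-D3(BJ)/def2-SVP in the gas phase. For the same step, going from electronic energy to free energy (harmonic, 1 atm) at B3LYP-D3(BJ)/def2-SVP in the gas phase raises the barrier, counted from the separated molecules, by 16.9 kcal/mol.

Low modes are the next thing to change. Grimme's treatment gives each vibration an entropy between that of a harmonic oscillator and that of a free rotor, nearer the rotor the softer the vibration, and it leaves zero-point energy and enthalpy harmonic. With that treatment the calculation arrives at a 39.2 kcal/mol barrier in free energy (low modes after Grimme, 1 atm) above the separated molecules at ωB97M-V/def2-TZVP//B3LYP-D3(BJ)/def2-SVP in the gas phase.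

The last switch is the standard state. The harmonic version then stands at a 37.5 kcal/mol barrier in free energy (harmonic, 1 M) above the separated molecules at ωB97M-V/def2-TZVP//B3LYP-D3(BJ)/def2-SVP in the gas phase. The Grimme version stands at a 37.3 kcal/mol barrier in free energy (low modes after Grimme, 1 M) above the separated molecules at ωB97M-V/def2-TZVP//B3LYP-D3(BJ)/def2-SVP in the gas phase.

Where does the step lead?

The path has a -8.7 kcal/mol reaction energy in electronic energy between the minima at the two ends of the path at ωB97M-V/def2-TZVP//B3LYP-D3(BJ)/def2-SVP in the gas phase.

The path also has a -2.5 kcal/mol reaction energy in electronic energy between the minima at the two ends of the path at B3LYP-D3(BJ)/def2-SVP in the gas phase.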